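Put yourself where the forecaster stood. It could see the structures, the bonds that change, the level, the medium and what was being asked. What it lacked was every number of the calculation. Here is the step as drawn: `O=[C:2]([N:7]=[N+:6]=[N-:1])[c:3]1ccccc1F>>[N:1]#[N:6].O=[C:2]=[N:7][c:3]1ccccc1F`.

As drawn, from left to right, this step is a Curtius rearrangement.

Read the left side first. C2 is bonded to the oxygen, to C3 of the ring and to N7 of the chain N7, N6, N1, and the ring's fluorine stands on the carbon next to C3. On the right, N1 and N6 have left as dinitrogen, and N7 is bonded to both C3 and C2. One bond forms and two break: C3-N7 forms, C3-C2 breaks and N7-N6 breaks.

What would you forecast from that alone? The forecaster reasoned that the stability of dinitrogen would be the driving force, so N7-N6 should be the bond stretched the most. It expected C3-N7 to be still long at the saddle point, with the ring only loosely bridging C2 and N7. And the barrier? The forecaster reasoned that the step would need heating and still go below the boiling point of a typical solvent. It thought the fluorine would raise the barrier a little by withdrawing electrons from the ring. The forecaster argued that bond making and bond breaking would both be partly developed, and that the transition state would be central.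

Now you can go through the calculation, and you start with N7-N6. The optimised structures have N7-N6 measuring 1.24 Å at the reactant end of the path and N7-N6 measuring 1.76 Å at the transition state. The forecast of 1.70 Å for N7-N6 came out 0.06 Å too short, which counts as a hit.

What about the new bond to the ring? The saddle point has C3-N7 measuring 2.10 Å, set against C3-N7 measuring 1.39 Å at the product end of the path. The blind forecast of 2.05 Å for C3-N7 at the transition state came out 0.05 Å too short, which counts as a hit.

For the third bond the structures hold C3-C2 measuring 1.49 Å at the reactant end of the path and C3-C2 measuring 1.56 Å at the transition state.

Next comes the bookkeeping of electrons. Charges are IAO charges and bond orders are Wiberg bond orders in the IAO basis, at B3LYP-D3(BJ)/def2-SVP. At the saddle point you find an N7-N6 bond order of 0.52 at the transition state, a C3-C2 bond order of 0.80 and a C3-N7 bond order of 0.19. Beside these, the same structure has a C2-N7 bond order of 1.40 and an N6-N1 bond order of 2.85.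

How far has each bond come? N7-N6 stands at 64% of its change in bond order. C3-C2 stands at 22% of its change in bond order. C3-N7 stands at 17% of its change in bond order. On average the three forming and breaking bonds stand at 34% of their change in bond order, alongside a synchronicity of 0.57 at the transition state. The blind forecast that the transition state would be central does not hold: the saddle point is early.

Now set the three bonds against one another. At the transition state, N7-N6 is further along than C3-N7, and at the transition state, C3-C2 is less advanced than N7-N6. At the transition state, C3-C2 and C3-N7 are about equally far along. Along the path N7-N6 changes before C3-N7, and along the path N7-N6 changes before C3-C2. The path has a single stage.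

Take N6 as well: the calculation pairs N6 with a charge of 0.36 e at the reactant end of the path with N6 with a charge of 0.15 e at the transition state. For N7 the pair is N7 with a charge of -0.30 e at the reactant end of the path and N7 with a charge of -0.26 e at the transition state.

What motion crosses the saddle point? The structure carries a single imaginary frequency of 584i cm-1. N7-N6 makes up 69% of the stretching of the three forming and breaking bonds in the imaginary mode. C3-N7 makes up 30% of the stretching of the three forming and breaking bonds in the imaginary mode. C3-C2 makes up 1% of the stretching of the three forming and breaking bonds in the imaginary mode.

That leaves the energy, so how high is the climb, and where does the path end? Energies are given in free energy (low modes after Grimme, 1 M) at ωB97M-V/def2-TZVP//B3LYP-D3(BJ)/def2-SVP in the gas phase, unless something else is named, and a barrier is counted from the minimum at the reactant end of the path. Across the whole step the calculation arrives at a reaction energy in free energy (low modes after Grimme, 1 M) between the minima at the two ends of the path at ωB97M-V/def2-TZVP//B3LYP-D3(BJ)/def2-SVP in the gas phase that comes to -62.5 kcal/mol.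

You may also ask about a surrounding medium. Going from the gas phase to the SMD (solvation model based on density) continuum model of acetonitrile at B3LYP-D3(BJ)/def2-SVP, in electronic energy, lowers the barrier, counted from the reactant at its lowest located minimum, by 1.3 kcal/mol. Going from the gas phase to the SMD (solvation model based on density) continuum model of toluene at B3LYP-D3(BJ)/def2-SVP, in electronic energy, moves the barrier, counted from the reactant at its lowest located minimum, by 0.4 kcal/mol, which counts as about the same.

Last, the height itself, method by method. On the geometries optimised at B3LYP-D3(BJ)/def2-SVP, the saddle point's and those of the minima on both sides, the barrier in free energy (low modes after Grimme, 1 M) above the minimum at the reactant end of the path in the gas phase comes to 34.2 kcal/mol at B3LYP-D3(BJ)/def2-SVP, 39.0 kcal/mol at PBE0-D3(BJ)/def2-SVP, 32.5 kcal/mol at PBE0-D3(BJ)/def2-TZVP, 36.3 kcal/mol at ωB97X-D/def2-SVP and 25.1 kcal/mol at ωB97M-V/def2-TZVP. The blind forecast of 28.0 kcal/mol for the barrier in free energy (low modes after Grimme, 1 M) above the minimum at the reactant end of the path at ωB97M-V/def2-TZVP//B3LYP-D3(BJ)/def2-SVP in the gas phase came out 2.9 kcal/mol too high.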